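Start with the structures as drawn: `C[C:9](=O)[C@@:7]1(C)[CH:4]=[CH:2][C:1]([N+](=O)[O-])=[CH:8]1>>C[C:9](=O)[C@H:8]1[C:7](C)=[CH:4][CH:2]=[C:1]1[N+](=O)[O-]`. The ring has five carbon atoms. On the left, C7 carries a methyl group and an acetyl group, which is attached through its carbonyl carbon C9. The ring neighbour C8 carries one hydrogen, and C1, the next atom along, carries the nitro group.

Which bonds must change? Read across the arrow, C9-C7 breaks and C9-C8 forms. C7-C4 and C1-C2 each rise to a double bond, while C8-C1 and C2-C4 each drop to a single bond. The methyl group stays on C7, the hydrogen stays on C8 and the nitro group stays on C1.

The step drawn here, read from left to right, is a [1,5]-sigmatropic shift of an acyl group around a cyclopentadiene ring.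

The saddle point and the minima on both sides were optimised at B3LYP-D3(BJ)/def2-SVP in gas phase, and every other level named here is a single point on those structures. How high is the barrier, and what does each level give for the same structures?

Here the level is B3LYP-D3(BJ)/def2-SVP in the gas phase, energies are told in electronic energy and a barrier is measured from the reactant at its lowest located minimum, save where something else is named. For the acetyl group on its way from C7 to C8, the calculation gives a barrier of 16.2 kcal/mol at B3LYP-D3(BJ)/def2-SVP in the gas phase, in electronic energy, above the reactant at its lowest located minimum.

What do the single points give for this saddle point? The series opens with a barrier of 16.2 kcal/mol at B3LYP/def2-SVP//B3LYP-D3(BJ)/def2-SVP in the gas phase, in electronic energy, above the reactant at its lowest located minimum. A change of basis set brings a barrier of 16.3 kcal/mol at B3LYP-D3(BJ)/6-31G(d)//B3LYP-D3(BJ)/def2-SVP in the gas phase, in electronic energy, above the reactant at its lowest located minimum. The next entry is a barrier of 15.2 kcal/mol at PBE0-D3(BJ)/def2-SVP//B3LYP-D3(BJ)/def2-SVP in the gas phase, in electronic energy, above the reactant at its lowest located minimum. The series closes with a barrier of 15.0 kcal/mol at PBE0-D3(BJ)/def2-TZVP//B3LYP-D3(BJ)/def2-SVP in the gas phase, in electronic energy, above the reactant at its lowest located minimum.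

Now the reaction energies: where does the product, with its acetyl group on C8, stand against the reactant? The step carries a -7.2 kcal/mol reaction energy at B3LYP-D3(BJ)/def2-SVP in the gas phase, in electronic energy, between the reactant and the product, each at its lowest located minimum. The single points start with a -7.2 kcal/mol reaction energy at B3LYP/def2-SVP//B3LYP-D3(BJ)/def2-SVP in the gas phase, in electronic energy, between the reactant and the product, each at its lowest located minimum. Next comes a -7.3 kcal/mol reaction energy at B3LYP-D3(BJ)/6-31G(d)//B3LYP-D3(BJ)/def2-SVP in the gas phase, in electronic energy, between the reactant and the product, each at its lowest located minimum. The same structures then carry a -7.2 kcal/mol reaction energy at PBE0-D3(BJ)/def2-SVP//B3LYP-D3(BJ)/def2-SVP in the gas phase, in electronic energy, between the reactant and the product, each at its lowest located minimum. The final entry is a -6.8 kcal/mol reaction energy at PBE0-D3(BJ)/def2-TZVP//B3LYP-D3(BJ)/def2-SVP in the gas phase, in electronic energy, between the reactant and the product, each at its lowest located minimum.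

How far does the barrier at each single point stand from the barrier at the level of the geometry? Taking the levels in the same order, in electronic energy in the gas phase, the change from B3LYP-D3(BJ)/def2-SVP to B3LYP/def2-SVP//B3LYP-D3(BJ)/def2-SVP moves the barrier, counted from the reactant at its lowest located minimum, by 0.0 kcal/mol: the two values count as about the same. For the change of basis set, in electronic energy in the gas phase, the change from B3LYP-D3(BJ)/def2-SVP to B3LYP-D3(BJ)/6-31G(d)//B3LYP-D3(BJ)/def2-SVP moves the barrier, counted from the reactant at its lowest located minimum, by 0.1 kcal/mol: the two values count as about the same. For the final level of the series, in electronic energy in the gas phase, the change from B3LYP-D3(BJ)/def2-SVP to PBE0-D3(BJ)/def2-TZVP//B3LYP-D3(BJ)/def2-SVP lowers the barrier, counted from the reactant at its lowest located minimum, by 1.2 kcal/mol.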